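`C[C:8](C)=[CH:6][C:1](=[O:3])[O:5]N`

Let us draw the ring in which the bonds change: at the saddle point the reacting atoms C8, C6, C1 and O5 close a ring of four atoms, with O3 hanging outside it on C1. The starting material is `C[C:8](C)=[CH:6][C:1](=[O:3])[O:5]N`. In it O5 carries the amino group and is bound to the carbonyl carbon C1; C1 is joined to C6, and C6 is doubly bonded to C8, the carbon with the two methyl groups.

What must happen to reach `C[C:8](C)([O:5]N)[CH:6]=[C:1]=[O:3]`? O5 leaves one end of the three-carbon chain and arrives at the other. The C1-O5 bond breaks. The C8-O5 bond forms. C8-C6 drops to a single bond, and C1-C6 rises to a double bond, so that C6, C1 and O3 now stand in a row of two double bonds. The amino group travels along on O5 and keeps its bond to it throughout.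

We found the saddle point and the minima on both sides of it at B3LYP-D3(BJ)/def2-SVP, and every other level we bring in is a single point on those structures. That leaves us with questions for the board. How high is the climb to this four-atom ring? How much does the number move when we change the level and keep the structures? Which way does it move each time?

We write the convention on the board: the level is B3LYP-D3(BJ)/def2-SVP in the gas phase and the energies are given in electronic energy, unless something else is named; a barrier is counted from the minimum at the reactant end of the path.

We take the shifts and then the barriers, and we begin by staying with the same basis set and asking what the dispersion term contributes: at B3LYP-D3(BJ)/def2-SVP, in electronic energy, the D3(BJ) dispersion term lowers the barrier, counted from the minimum at the reactant end of the path, by 1.3 kcal/mol.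

Next we turn to the two levels with the other basis set. For the one, set against B3LYP-D3(BJ)/def2-SVP, M06-2X/def2-TZVP//B3LYP-D3(BJ)/def2-SVP raises the barrier, counted from the minimum at the reactant end of the path, by 3.9 kcal/mol, both in electronic energy in the gas phase.

For the other, set against B3LYP-D3(BJ)/def2-SVP, ωB97M-V/def2-TZVP//B3LYP-D3(BJ)/def2-SVP raises the barrier, counted from the minimum at the reactant end of the path, by 1.1 kcal/mol, both in electronic energy in the gas phase.

Now we write the barriers themselves on the board: keeping the structures of the saddle point and of the minima on both sides as B3LYP-D3(BJ)/def2-SVP gave them, the barrier in electronic energy above the minimum at the reactant end of the path in the gas phase is 53.7 kcal/mol at B3LYP-D3(BJ)/def2-SVP, 55.0 kcal/mol at B3LYP/def2-SVP, 57.6 kcal/mol at M06-2X/def2-TZVP and 54.8 kcal/mol at ωB97M-V/def2-TZVP.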